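`C[C:5]1(C)C[C:4](N)=[N:6][C:9]1=O`

A: Start from the bonds. C5-C4 forms and C5-C9 breaks. In `C[C:5]1(C)C[C:4](N)=[N:6][C:9]1=O` the quaternary carbon C5, the one with the two methyl groups, is attached to the carbonyl carbon C9. In `C[C:5]1(C)C[C@@:4]1(N)[N:6]=[C:9]=O` it is attached to C4, the carbon that bears the amino group.

B: So C5 moves from one neighbour of N6 to the other. What happens to the nitrogen's own bonds?

A: As drawn, C4-N6 drops to a single bond and C9-N6 rises to a double bond. The five-membered ring of the starting material opens, a cyclopropane closes, and C9 ends up in an isocyanate group hanging from C4.

B: Which atoms take part at the saddle point?

A: C5, C4, N6 and C9; at the transition state the reacting atoms form a ring of four atoms.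

B: Then the questions. How high is the barrier, and how does the number differ with the level used? State your convention.

A: On the convention, what follows is electronic energy at B3LYP-D3(BJ)/def2-SVP in the gas phase wherever nothing else is named, with each barrier counted from the minimum at the reactant end of the path. The saddle point and the minima on both sides were optimised there; every other level is a single point on those structures.

B: Begin with the geometry's own level.

A: For this migration the calculation gives a barrier in electronic energy above the minimum at the reactant end of the path at B3LYP-D3(BJ)/def2-SVP in the gas phase that comes to 70.9 kcal/mol. Between the two ends it finds a reaction energy of 31.8 kcal/mol in electronic energy between the minima at the two ends of the path at B3LYP-D3(BJ)/def2-SVP in the gas phase.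

B: Now the variant in the same basis set whose name lacks the dispersion term.

A: There the result is a barrier in electronic energy above the minimum at the reactant end of the path at B3LYP/def2-SVP//B3LYP-D3(BJ)/def2-SVP in the gas phase that comes to 71.1 kcal/mol. As for the shift, set against B3LYP-D3(BJ)/def2-SVP, B3LYP/def2-SVP//B3LYP-D3(BJ)/def2-SVP moves the barrier, counted from the minimum at the reactant end of the path, by 0.2 kcal/mol, which counts as about the same, both in electronic energy in the gas phase.

B: Next the two levels with the other basis set.

A: One of them yields a barrier in electronic energy above the minimum at the reactant end of the path at M06-2X/def2-TZVP//B3LYP-D3(BJ)/def2-SVP in the gas phase that comes to 72.7 kcal/mol. In terms of the shift, set against B3LYP-D3(BJ)/def2-SVP, M06-2X/def2-TZVP//B3LYP-D3(BJ)/def2-SVP raises the barrier, counted from the minimum at the reactant end of the path, by 1.8 kcal/mol, both in electronic energy in the gas phase.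

B: And its reaction energy?

A: It comes with a reaction energy of 30.0 kcal/mol in electronic energy between the minima at the two ends of the path at M06-2X/def2-TZVP//B3LYP-D3(BJ)/def2-SVP in the gas phase.

B: The remaining level?

A: Here the single points return a barrier in electronic energy above the minimum at the reactant end of the path at ωB97M-V/def2-TZVP//B3LYP-D3(BJ)/def2-SVP in the gas phase that comes to 74.5 kcal/mol, alongside a reaction energy of 33.7 kcal/mol in electronic energy between the minima at the two ends of the path at ωB97M-V/def2-TZVP//B3LYP-D3(BJ)/def2-SVP in the gas phase.

B: And against the starting value?

A: For this one, set against B3LYP-D3(BJ)/def2-SVP, ωB97M-V/def2-TZVP//B3LYP-D3(BJ)/def2-SVP raises the barrier, counted from the minimum at the reactant end of the path, by 3.6 kcal/mol, both in electronic energy in the gas phase.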